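The part that moves is a single bond between a carbonyl carbon and a ring nitrogen, and it appears here in two drawings: molecule A, `c1(nc2c(cccc2)c(n1)N1CCCC1)N1C[CH2:5][N:4]([C:6](=[O:3])[c:7]2[cH:1]cco2)[CH2:2]C1`, and molecule B, `N1(CC[CH:14]([C:8](=[O:16])[N:12]2[C@H:10]([CH2:15][OH:13])CC[CH2:17]2)[CH2:11]C1)C(=O)c1cc2ccccc2n1Cc1ccc(cc1)Cl`. The step, each time, is a turn around the bond from carbon to nitrogen in a tertiary amide. In both drawings the nitrogen carries two ring carbons, and the carbonyl carbon carries its oxygen and a ring carbon. The surroundings differ. In molecule A, N4 belongs to a piperazine ring, and C6 is bonded to C7, a furan ring carbon that is itself bonded to the furan oxygen. In molecule B, N12 belongs to a pyrrolidine ring, and C8 is bonded to C14, a saturated carbon of a piperidine ring. C10, a stereocentre of the pyrrolidine ring, bears a hydroxymethyl arm, and C17 is a plain ring methylene. The source of energies and structures is the neural network potential OrbMol v2. Molecule A comes first. Energies are gas-phase electronic energy, measured from the first minimum. The path crosses a saddle point 12.1 kcal/mol above the start for molecule A. Each barrier comes from one starting conformer only. The end minus the start of molecule A is 0.4 kcal/mol, too little to call one the lower. Before the turn C5 of molecule A stands on the side of O3, and after the turn C2 does. The drawing makes C5 and C2 of molecule A equivalent: the two ends differ only in how the rest is folded. The dihedral angle O3-C6-N4-C2 of molecule A goes from about 150° before the turn to 64° in the transition state and to about 0° after the turn, and the torsion angle O3-C6-N4-C5 of molecule A goes from about 0° before the turn to -64° in the transition structure and to about -150° after the turn. At the transition state C5 and C2 of molecule A straddle the carbonyl plane and lean toward O3. C6-N4 of molecule A is 1.37 Å before the turn, 1.43 Å at the transition state and 1.37 Å after the turn. The angle sum at N4 of molecule A reads about 335° at the saddle point, against 355° before the turn and 353° after the turn. C6-C7 of molecule A moves from 1.49 Å through 1.46 Å in the transition state to 1.49 Å. That group is the furan ring. The group joined through C6-C7 of molecule A turns as well: before the turn the departure from flat about C6-C7 of molecule A is about 40°, at the transition state about 0°, after the turn about 45°. OrbMol v2 mimics ωB97M-V/def2-TZVPD. The second case presents a 17.5 kcal/mol barrier for molecule B, with 13.8 kcal/mol for the reverse step of molecule B. The second minimum of molecule B sits 3.7 kcal/mol above the first. Before the turn C10 of molecule B stands on the side of O16, and after the turn C17 does. Before the turn the dihedral angle O16-C8-N12-C17 of molecule B is about 175°, at the saddle point 60°, after the turn about -15°, and the torsion O16-C8-N12-C10 of molecule B goes from about 5° before the turn to -56° at the saddle and to about -175° after the turn. At the transition state C10 and C17 of molecule B straddle the carbonyl plane and lean toward O16. C8-N12 of molecule B is 1.35 Å before the turn, 1.44 Å in the transition structure and 1.36 Å after the turn. The total of the bond angles around N12 of molecule B moves from 360° through about 325° in the transition structure to 358°. At the saddle point C8-O16 of molecule B comes to 1.20 Å; it is 1.23 Å before the turn and 1.22 Å after the turn. The hydroxyl hydrogen H13 sits at the end of the arm on C10, bonded to O13. The distance H13···O16 of molecule B moves from 1.8 Å through 4.3 Å at the saddle point to 3.8 Å. Before the turn the distance H13···N12 of molecule B is 3.0 Å, at the saddle point 2.3 Å, after the turn 2.7 Å. C10-C15 of molecule B turns as well on the way: before the turn the torsion angle N12-C10-C15-O13 of molecule B is about 90°, at the transition state 55°, after the turn about 60°. Each molecule has a single computed saddle point here, and others may exist. A turn about C14-C8 of molecule B comes with the motion: the dihedral angle C11-C14-C8-O16 of molecule B reads 3° at the saddle, against about 30° before the turn and about 90° after the turn. From molecule A to molecule B the barrier goes up by 5.4 kcal/mol. At the other end of each drawing, molecule A carries a quinazoline ring system bearing a pyrrolidine ring, and molecule B carries an indole carbonyl group on the piperidine nitrogen, with a chlorobenzyl group on the indole nitrogen. These molecules differ in more than the groups next to the axis.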